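`C[N:8]([C:6](C(F)F)=[O:4])[Si:3](C)(C)C>>C/[N:8]=[C:6](\C(F)F)[O:4][Si:3](C)(C)C`

`C[N:8]([C:6](C1OCCO1)=[O:4])[Si:3](C)(C)C>>C/[N:8]=[C:6](\C1OCCO1)[O:4][Si:3](C)(C)C`

Each of the two reactions drawn here, read from left to right, is a 1,3-shift of a silyl group from nitrogen to oxygen.

The single change between the two structures is the group on C6: a difluoromethyl group in the difluoromethyl member, a 1,3-dioxolan-2-yl group in the 1,3-dioxolan-2-yl member. The difluoromethyl group is one carbon bearing two fluorines and a hydrogen. The 1,3-dioxolan-2-yl group is a five-membered ring of three carbons and two oxygens, attached through the carbon that stands between the two oxygens. Everything else is shared. Each reactant is an amide: C6 is the carbonyl carbon, double-bonded to O4 and single-bonded to N8, and N8 carries a methyl group and a trimethylsilyl group, bound through Si3. In both members Si3-O4 forms and Si3-N8 breaks. In the drawing, N8-C6 rises to a double bond and C6-O4 drops to a single bond. The changed group sits on C6, an atom that neither gains nor loses a bond partner, and C6 is next to O4 and N8, the atoms that hold Si3 on one side or the other. Each product is a silyl imidate: O4 carries the trimethylsilyl group, N8 carries the methyl group and is double-bonded to C6, and C6 still bears the changed group.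

The kind of energy and the level stay the same throughout: electronic energy, at B3LYP-D3(BJ)/def2-SVP; no structure is optimised anew in the solvent model: the geometries are the gas-phase ones; no lower barrier is named where the two lie within 1.0 kcal/mol; the zero of both barriers is the reactant at its lowest located minimum.

In the gas phase, the difluoromethyl member has a barrier of 20.5 kcal/mol and the 1,3-dioxolan-2-yl member one of 18.8 kcal/mol: the two lie 1.7 kcal/mol apart, and the 1,3-dioxolan-2-yl member has the lower barrier.

The barriers in a conductor-like polarizable continuum model of acetonitrile are 21.4 kcal/mol for the difluoromethyl member and 20.2 kcal/mol for the 1,3-dioxolan-2-yl member: the two lie 1.2 kcal/mol apart, and the 1,3-dioxolan-2-yl member has the lower barrier.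

With the change of medium the difluoromethyl member's barrier moves by +0.9 kcal/mol and the 1,3-dioxolan-2-yl member's by +1.4 kcal/mol: the gap (the 1,3-dioxolan-2-yl member's barrier less the difluoromethyl member's) goes from -1.7 kcal/mol to -1.2 kcal/mol and so moves by 0.5 kcal/mol.

Taking the counted pairs of the class together, 244 pairs of 171 reactions, the same change of medium moves a barrier by 0.8 kcal/mol in the median and a pair's gap by 0.2 kcal/mol, sizes without sign; eight of ten gaps move by 0.5 kcal/mol or less; 162 of the pairs have a gap that is called in the gas phase: in the conductor-like model of acetonitrile the order is kept in 152 of these, turned round in none and too close to call in 10; this pair is one of those counted.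

Turning to a further pair of the class, the gap in the gas phase carries over to the conductor-like model of acetonitrile as it is, within 0.5 kcal/mol in eight cases of ten; a barrier by itself moves by 0.8 kcal/mol in the median, at least twice as far as a gap (0.2 kcal/mol); none of these numbers says how accurate the continuum model is.

The gap of this pair moves by 0.5 kcal/mol, which lies within the 0.5 kcal/mol that covers eight cases of ten; and the order stands: the lower barrier is the 1,3-dioxolan-2-yl member's in the gas phase and in the conductor-like model of acetonitrile.

How often such an estimate holds was counted on some computed cases of the class; for further cases it may hold less often.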